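`C[N+:7]([C-:6](C1CC1)[CH:9]=[CH2:3])=[CH2:1]>>C[N:7]1[C:6](C2CC2)=[CH:9][CH2:3][CH2:1]1`

`C[Si](C)(C)[C-:6]([CH:9]=[CH2:3])[N+:7](C)=[CH2:1]>>C[Si](C)(C)[C:6]1=[CH:9][CH2:3][CH2:1][N:7]1C`

Read from left to right, both reactions drawn here are of one class: each is a 1,5-electrocyclisation of a C-vinyl azomethine ylide.

In the cyclopropyl member and the trimethylsilyl member alike, the reacting atoms form an open chain: C1, N7, C6, C9 and C3. N7 carries a methyl group and a formal positive charge and is double-bonded to the methylene end C1. C6 carries a formal negative charge and is single-bonded to N7 and to C9, and C9 is double-bonded to the methylene end C3. One bond forms, C1-C3, between the two methylene ends, and it closes the chain. No bond breaks as drawn. In the same step N7-C1 drops to a single bond, C9-C3 drops to a single bond, and C6-C9 rises to a double bond. The one group that differs stands on C6: a cyclopropyl group in the cyclopropyl member, a trimethylsilyl group in the trimethylsilyl member. C6 is therefore an atom whose bond to C9 changes as drawn, and one atom separates it from each end of the new bond. Each product is a neutral molecule with a five-membered ring. The ring runs through N7, C6, C9, C3 and C1, with the methyl group on N7 and the varied group on C6.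

The level and the medium stay the same throughout: B3LYP-D3(BJ)/def2-SVP, in the gas phase; the geometries come from B3LYP-D3(BJ)/def2-SVP for both kinds of energy, the harmonic frequencies from the same level; at 1.0 kcal/mol or less a gap counts as too close to call; a barrier means, for both members, the height above the reactant at its lowest located minimum; the free energies are for 298.15 K, each molecule taken as an ideal gas at 1 atm. In electronic energy the calculation gives 12.7 kcal/mol for the cyclopropyl member and 9.2 kcal/mol for the trimethylsilyl member, a gap of 3.5 kcal/mol with the trimethylsilyl member as the lower. The cyclopropyl member's barrier stands at 12.1 kcal/mol and the trimethylsilyl member's at 8.6 kcal/mol in free energy: the trimethylsilyl member has the lower barrier, by 3.5 kcal/mol. From electronic energy to free energy the cyclopropyl member's barrier moves by -0.6 kcal/mol and the trimethylsilyl member's by -0.6 kcal/mol: taken as the trimethylsilyl member's barrier less the cyclopropyl member's, the gap is -3.5 kcal/mol before the change and after, the same to the tenth. With 123 pairs of 79 reactions of this class counted, by size, the median move is 0.3 kcal/mol for a barrier and 0.3 kcal/mol for a gap, and eight gaps of ten move by 0.6 kcal/mol or less; among the 61 pairs with a called gap in electronic energy the order is the same in free energy for 58, the other way round for none and too close to call for 3; this pair is among those counted. If a further pair of this class is in question, the gap in electronic energy carries over to free energy as it is, within 0.6 kcal/mol in eight cases of ten; a single barrier moves no further here than a gap: 0.3 kcal/mol in the median against 0.3 kcal/mol; the 0.6 kcal/mol comes from the spread of the gaps' moves and says nothing of the error of the harmonic treatment. Worked on this pair: a move of 0.0 kcal/mol, within the allowance of 0.6 kcal/mol; the trimethylsilyl member has the lower barrier in electronic energy and in free energy alike: the order holds.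

How often such an estimate holds was counted on some computed cases of the class; for further cases it may hold less often.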